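The forecaster could see the open-chain starting material `C/[C:1](O)=[C:9](\N)[C:5](N)=[O:2]`, the closed product `C[C@@]1(O)OC(N)=C1N`, and the list of bonds that change. It saw no energy, no distance and no geometry from the calculation.

The drawing itself is quickly read. C1 bears a methyl group and a hydroxyl group and is doubly bonded to C9, which bears an amino group. C9 is joined to the amide carbon C5, and C5 carries the carbonyl oxygen O2. In the product C1-O2 forms, so a ring of four atoms closes: C1, O2, C5 and C9. C9-C1 drops to a single bond, C5-C9 rises to a double bond, and C5-O2 drops to a single bond.

The forecaster reasoned that closing so small a ring would be costly. It reasoned that O2 would have to be pulled out of conjugation with the amide nitrogen, and that the hydroxyl group and the amino group on C9 would give up the conjugation they enjoy in the open chain. The forecaster thought that the amino groups on the new ring double bond would give the product some stabilization, but it judged that this could not make up for giving up the carbonyl group. The product was therefore expected to lie well above the starting material, with a high barrier to match. The forecaster inferred that the transition state should look like the product, with the ring largely closed and C1-O2 stretched only somewhat beyond its final length.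

Now to the calculated path. The path has a single stage. At the saddle point the calculation gives C1-O2 measuring 2.08 Å at the transition state, and the closed ring ends with C1-O2 measuring 1.54 Å at the product end of the path. To say how much of a bond that is, a convention is needed: the charges are IAO charges and the bond orders are of Wiberg's kind, in the IAO basis, at B3LYP-D3(BJ)/def2-SVP. The calculation then gives a C1-O2 bond order of 0.33 at the transition state, and C1-O2 has covered 39% of the way to its product bond order. Around the rest of the ring it finds a C9-C1 bond order of 1.02, a C5-C9 bond order of 1.32 and a C5-O2 bond order of 1.32. For the two atoms that join, the calculation gives 0.29 e on C1 at the reactant end of the path and -0.51 e on O2. At the saddle point it gives 0.43 e on C1 at the transition state and -0.55 e on O2.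

For the energies, the level is ωB97M-V/def2-TZVP//B3LYP-D3(BJ)/def2-SVP in the gas phase and the energies are given in electronic energy, unless something else is named; a barrier is counted from the minimum at the reactant end of the path. The calculation gives a reaction energy of 43.4 kcal/mol in electronic energy between the minima at the two ends of the path at ωB97M-V/def2-TZVP//B3LYP-D3(BJ)/def2-SVP in the gas phase. The climb to the saddle point comes out as a 54.9 kcal/mol barrier in electronic energy above the minimum at the reactant end of the path at ωB97M-V/def2-TZVP//B3LYP-D3(BJ)/def2-SVP in the gas phase.

That leaves the three guesses. On the distance: the blind forecast of 1.95 Å for C1-O2 at the transition state came out 0.13 Å too short, which counts as a hit. On the place of the saddle point along the path: the blind forecast that the transition state would be late does not hold: the transition state is early. On the height of the climb: the blind forecast of 43.0 kcal/mol for the barrier in electronic energy above the minimum at the reactant end of the path at ωB97M-V/def2-TZVP//B3LYP-D3(BJ)/def2-SVP in the gas phase came out 11.9 kcal/mol too low.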